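The reactant `CCC/[CH:3]=[CH:2]/[CH2:5][O:6][CH:8]=[CH2:4]` is an ether whose oxygen O6 carries two unsaturated groups. On one side stands a vinyl group, C8 joined to the terminal methylene C4. On the other side stands the methylene C5, followed by the alkene carbons C2 and C3, and C3 bears a propyl chain. In the product `CCC[C@@H:3]([CH2:4][CH:8]=[O:6])[CH:2]=[CH2:5]`, C3 has become a stereocentre that carries the propyl chain, a vinyl group made of C2 and C5, and a methylene C4 that leads to the aldehyde carbon C8. Read from the drawings, C4-C3 forms and O6-C5 breaks. C8-O6 rises to a double bond, as does C5-C2. C4-C8 drops to a single bond, and so does C2-C3. The reacting atoms form a ring of six atoms at the transition state, in the boat shape.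

The forecaster reasoned that the exchange of an ether bond and an alkene for a carbon-carbon single bond and a carbonyl group should release energy. It reasoned further that trading a disubstituted alkene for a monosubstituted one would take back some of that release. For the barrier, the forecaster assumed a chair value for the parent ether as its base. It expected the boat shape to cost extra through eclipsing across the two fragments, and it thought that the propyl group on C3 would add a further increment.

A convention is needed at this point: what follows is electronic energy at ωB97M-V/def2-TZVP on geometries from B3LYP-D3(BJ)/def2-SVP in the gas phase wherever nothing else is named, with each barrier counted from the reactant at its lowest located minimum. On the energy released, the blind forecast of -17.0 kcal/mol for the reaction energy in electronic energy between the separate, relaxed molecules of the two sides at ωB97M-V/def2-TZVP//B3LYP-D3(BJ)/def2-SVP in the gas phase lies 1.5 kcal/mol under the calculated value and counts as a hit. For the climb to the saddle point the calculation finds a barrier of 37.6 kcal/mol in electronic energy above the reactant at its lowest located minimum at ωB97M-V/def2-TZVP//B3LYP-D3(BJ)/def2-SVP in the gas phase. The blind forecast of 34.0 kcal/mol for the barrier in electronic energy above the reactant at its lowest located minimum at ωB97M-V/def2-TZVP//B3LYP-D3(BJ)/def2-SVP in the gas phase lies 3.6 kcal/mol under the calculated value.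

The same saddle point can be quoted in other kinds of energy. With vibrations in their ground state included, going from electronic energy to electronic energy with zero-point energy at B3LYP-D3(BJ)/def2-SVP in the gas phase lowers the barrier, counted from the reactant at its lowest located minimum, by 1.6 kcal/mol. The enthalpy of activation is the difference in heat content between saddle point and reactant, thermal contributions to the energy included. For this quantity, going from electronic energy to enthalpy at B3LYP-D3(BJ)/def2-SVP in the gas phase lowers the barrier, counted from the reactant at its lowest located minimum, by 1.9 kcal/mol. The free energy in the harmonic treatment comes out as a barrier of 36.9 kcal/mol in free energy (harmonic, 1 atm) above the reactant at its lowest located minimum at ωB97M-V/def2-TZVP//B3LYP-D3(BJ)/def2-SVP in the gas phase. With the low modes treated after Grimme, going from electronic energy to free energy (low modes after Grimme, 1 atm) at B3LYP-D3(BJ)/def2-SVP in the gas phase lowers the barrier, counted from the reactant at its lowest located minimum, by 1.2 kcal/mol. The change of standard state leaves a barrier of 36.5 kcal/mol in free energy (low modes after Grimme, 1 M) above the reactant at its lowest located minimum at ωB97M-V/def2-TZVP//B3LYP-D3(BJ)/def2-SVP in the gas phase.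

There remains the starting point of the count, and following the path back from the saddle point to its own minimum yields a barrier of 36.9 kcal/mol in electronic energy above the minimum at the reactant end of the path at ωB97M-V/def2-TZVP//B3LYP-D3(BJ)/def2-SVP in the gas phase.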